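`CC(=O)[N-:8]/[N+:9](C)=[N:3]/C.Br[C:6]#[CH:5]>>CC(=O)[N:8]1[N:9](C)[N:3](C)[C:6](Br)=[CH:5]1`

`CC(=O)[N-:8]/[N+:9](C)=[N:3]/C.C[C:6]#[CH:5]>>CC(=O)[N:8]1[N:9](C)[N:3](C)[C:6](C)=[CH:5]1`

The pair shown is made of two reactions of a single class: from left to right as drawn, a 1,3-dipolar cycloaddition of an azimine to an alkyne each time.

The single change between the two structures is the group on C6: the bromo member carries a bromine atom there, the methyl member a methyl group. The left-hand side of each reaction holds two separate molecules. One is the same azimine in both members, a chain of three nitrogen atoms: N3 bears a methyl group and is doubly bonded to N9; N9 bears a methyl group and a formal positive charge; N8 bears an acetyl group and a formal negative charge. The other molecule is a terminal alkyne, with C6 triply bonded to C5 and a hydrogen on C5. The right-hand side of each reaction holds one molecule, a five-membered ring of N8, N9, N3, C6 and C5, with neither formal charge left. Two bonds are new there, N3-C6 and N8-C5, and none is gone outright. N3-N9, double on the left, is single on the right; C6-C5, triple on the left, is double on the right. The changed group stands on C6 on both sides, directly on an atom whose bonds change: on the left on the alkyne carbon, on the right on the ring carbon bonded to N3.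

Which member has the lower, that is the more negative, reaction energy is said only for differences above 1.0 kcal/mol; right-hand side less left-hand side, taken between the separate, relaxed molecules of the two sides: that is either member's reaction energy; the reaction energies compared are electronic ones, from the single level B3LYP-D3(BJ)/def2-SVP; the structures of reactants and products were optimised once, in the gas phase, and both media use them.

In the gas phase the bromo member shows a reaction energy of -68.5 kcal/mol, the methyl member one of -66.1 kcal/mol; the bromo member's reaction energy is the lower of the two, by 2.4 kcal/mol.

In a conductor-like polarizable continuum model of toluene the reaction energy of the bromo member is -65.6 kcal/mol and that of the methyl member -62.3 kcal/mol; the bromo member's reaction energy is the lower of the two, by 3.3 kcal/mol.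

The difference, the methyl member's reaction energy less the bromo member's, is what a formal exchange would cost or give: the methyl member's reaction forwards together with the bromo member's backwards.

Between the gas phase and the conductor-like model of toluene the shifts in reaction energy are +2.9 kcal/mol for the bromo member, +3.8 kcal/mol for the methyl member; that takes the difference from +2.4 kcal/mol to +3.3 kcal/mol: a change of 0.9 kcal/mol.

In this class, where 570 pairs of 377 reactions are counted, one reaction energy shifts by 3.7 kcal/mol and a pair's difference by 0.8 kcal/mol (median sizes); in eight pairs out of ten the difference changes by 1.7 kcal/mol at most; of 447 pairs with a lower member in the gas phase, that member is still the lower in the conductor-like model of toluene in 423, the other one in none, and the call is too close in 24; that count includes this pair.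

If the pair is a new one of this class, take the difference as it stands in the gas phase and use that value in the conductor-like model of toluene: eight pairs out of ten stay within 1.7 kcal/mol; in 423 of the 447 ranked pairs the lower member stays the same; one reaction energy alone shifts by 3.7 kcal/mol in the median, at least double the 0.8 kcal/mol of a difference; the accuracy of the continuum model is not what these counts test.

The rule, applied to this pair, misses by 0.9 kcal/mol, within the 1.7 kcal/mol allowed; and the bromo member keeps the lower reaction energy from the gas phase to the conductor-like model of toluene.

How often such an estimate holds was counted on some computed cases of the class; for further cases it may hold less often.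

With the geometries unchanged, a better level, ωB97M-V/def2-TZVP, gives gas-phase reaction energies of -66.5 kcal/mol for the bromo member and -64.5 kcal/mol for the methyl member.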